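Look at the two structures with me, and begin where the forecaster began. The forecaster pictured a skeletal rearrangement in which the carbonyl carbon would swap one carbon neighbour for another. That was its first thought, and the guesses were built on it.

What can you read off the drawings yourself? The reactant is `[H]/N=[CH:2]/[C:9](=O)/[C:1](O)=[CH:4]/C` and the product is `[H]/N=[CH:2]/[C:1]1(O)[C:9](=O)[CH:4]1C`. In the reactant C9 bears the carbonyl oxygen and is bonded to C2 and to C1. C1 bears the hydroxyl group and is double-bonded to C4, which carries the methyl group. In the product C1, C9 and C4 make a ring of three carbons, and C2 with its imine group sits on C1. Three bonds form or break between the two drawings. C9-C4 forms. C1-C2 forms. C9-C2 breaks. C1-C4 drops to a single bond. The reacting atoms at the saddle point form a ring of four.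

How did the forecaster get from there to its guesses? The forecaster reasoned that the hydroxyl group on C1 would support positive character at that carbon. It reasoned that the imine on C2 could share electron density while C2 was held between C9 and C1. The forecaster thought these two effects would give the transition state some delocalisation. Against that, the forecaster judged the three-membered ketone ring to be a costly thing to build from a conjugated enol ketone. The product should therefore lie above the reactant, the forecaster argued. From that it inferred that the transition state should look like the product. The forecaster expected C9-C2 to be largely broken there and expected C9-C4 to be largely made. It expected the breaking bond to be stretched and the forming bond to be somewhat shorter than that one. The barrier was expected to be high, though softened by the delocalisation.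

Now to the calculation, and whose numbers are whose.

Bond orders (Wiberg, IAO basis) and IAO charges are ours, at B3LYP-D3(BJ)/def2-SVP on the geometries of the RGD1 data set. The saddle point and the energies are that set's own: electronic energies at B3LYP-D3/TZVP in the gas phase, each side as the set optimised it. The set assigned the saddle point to this reaction with a trained classifier, and it reports no path followed from it at a DFT level.

What does the saddle point look like? The calculation gives 1.64 Å for C9-C4 and 2.13 Å for C1-C2 and 1.75 Å for C9-C2 at the transition state. The bond orders go with these lengths: there is C9-C4 with a bond order of 0.71, and C9-C2 with a bond order of 0.55. How far has each bond come? On the ring-closing bond, C9-C4 has made 72% of its change in bond order. On the bond from the carbonyl carbon to the imine carbon, C9-C2 has made 43% of its change in bond order. On the bond that takes up C2, C1-C2 has made 27% of its change in bond order. Setting the ring-closing bond against each of the other two: at the transition state, C9-C4 is further along than C9-C2, and C9-C4 is further along than C1-C2 at the transition state. Averaged, the three forming and breaking bonds have made 47% of their change in bond order on average at the transition state.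

How high is the climb? The calculation gives a barrier of 86.6 kcal/mol above the reactant. Between the two sides it gives a reaction energy of 25.3 kcal/mol. For the way back it gives a 61.4 kcal/mol reverse barrier above the product.

Now you can go through the items one by one. On the ring-closing bond: the blind forecast of 1.95 Å for C9-C4 at the transition state was 0.31 Å too long. On the bond from the carbonyl carbon to the imine carbon: the forecast of 2.05 Å for C9-C2 was 0.30 Å too long. On the look of the saddle point: the blind forecast that the transition state would be late does not hold: the saddle point is central. On the height: the blind forecast of 52.0 kcal/mol for the barrier was 34.6 kcal/mol too low.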